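`[CH2:9]=[N+:3]=[N-:8].FC(F)(F)Oc1ccc([C:7]#[N:4])cc1`

The ring of atoms in which the bonds change has five members, C9, N3, N8, N4 and C7, and it can be traced in the reaction as drawn: `[CH2:9]=[N+:3]=[N-:8].FC(F)(F)Oc1ccc([C:7]#[N:4])cc1>>FC(F)(F)Oc1ccc([C:7]2=[N:4][N:8]=[N:3][CH2:9]2)cc1`. The step drawn here, read from left to right, is a 1,3-dipolar cycloaddition of a diazo compound to a nitrile. The methylene carbon C9 and the terminal nitrogen N8 are the two ends of the diazo unit, and C7 and N4 are the two atoms of the cyano group. Two bonds form: C9-C7 and N8-N4. C9-N3 drops to a single bond. C7-N4 is drawn triple on the left and double on the right. The arene with its trifluoromethoxy group stands on C7 on both sides of the arrow and lies outside the new ring.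

How high is the barrier of this step? From which starting point is it counted, and how far apart do the possible starting points lie? What becomes of the number when the same structures are taken to other levels of theory, and when a continuum medium surrounds them? A barrier is one saddle point quoted against a chosen zero, in a chosen kind of energy, at a chosen level and in a chosen medium, and each of these choices has to be named.

For the discussion that comes next, energies are given in electronic energy at ωB97M-V/def2-TZVP//B3LYP-D3(BJ)/def2-SVP in the gas phase, unless something else is named, and a barrier is counted from the separated molecules. The calculation finds a barrier of 21.5 kcal/mol in electronic energy above the separated molecules at ωB97M-V/def2-TZVP//B3LYP-D3(BJ)/def2-SVP in the gas phase.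

The two partners also form a complex, and a count can begin there. Begun at that point, the count yields a barrier of 25.0 kcal/mol in electronic energy above the complex of the two partners at ωB97M-V/def2-TZVP//B3LYP-D3(BJ)/def2-SVP in the gas phase. The distance between the two zeros can also be read at the level of the geometries. Counted from the complex of the two partners the barrier in electronic energy at B3LYP-D3(BJ)/def2-SVP in the gas phase is 4.9 kcal/mol higher than counted from the separated molecules. Keep basis-set superposition in mind: with a double-zeta basis, partners that sit close use each other's basis functions, so the complex and the saddle point both come out a few kcal/mol too low relative to the separated molecules.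

The next question leaves the zero aside and turns to the method, with the structures held fixed. Set side by side, the barrier in electronic energy above the separated molecules in the gas phase, always with the saddle point and the minima on both sides as optimised at B3LYP-D3(BJ)/def2-SVP, comes to 17.9 kcal/mol at B3LYP-D3(BJ)/def2-SVP, 23.2 kcal/mol at M06-2X/def2-TZVP, 21.3 kcal/mol at ωB97X-D/6-311+G(d,p) and 21.5 kcal/mol at ωB97M-V/def2-TZVP. Taken against the starting level, going from B3LYP-D3(BJ)/def2-SVP to M06-2X/def2-TZVP//B3LYP-D3(BJ)/def2-SVP, in electronic energy in the gas phase, raises the barrier, counted from the separated molecules, by 5.3 kcal/mol. In the same way, going from B3LYP-D3(BJ)/def2-SVP to ωB97X-D/6-311+G(d,p)//B3LYP-D3(BJ)/def2-SVP, in electronic energy in the gas phase, raises the barrier, counted from the separated molecules, by 3.4 kcal/mol.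

Two media enter last, each through two continuum models. Going from the gas phase to a conductor-like polarizable continuum model of acetonitrile at B3LYP-D3(BJ)/def2-SVP, in electronic energy, lowers the barrier, counted from the separated molecules, by 1.1 kcal/mol, and going from the gas phase to the SMD (solvation model based on density) continuum model of acetonitrile at B3LYP-D3(BJ)/def2-SVP, in electronic energy, lowers the barrier, counted from the separated molecules, by 2.1 kcal/mol. Going from the gas phase to a conductor-like polarizable continuum model of toluene at B3LYP-D3(BJ)/def2-SVP, in electronic energy, moves the barrier, counted from the separated molecules, by 0.4 kcal/mol, which counts as about the same, and going from the gas phase to the SMD (solvation model based on density) continuum model of toluene at B3LYP-D3(BJ)/def2-SVP, in electronic energy, moves the barrier, counted from the separated molecules, by 0.8 kcal/mol, which counts as about the same.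

Past the saddle point, the path leads to the closed five-membered ring of `FC(F)(F)Oc1ccc(C2=NN=NC2)cc1`. The step ends with a reaction energy in electronic energy between the minima at the two ends of the path at B3LYP-D3(BJ)/def2-SVP in the gas phase that comes to -9.4 kcal/mol. The step also has a reaction energy in electronic energy between the minima at the two ends of the path at ωB97M-V/def2-TZVP//B3LYP-D3(BJ)/def2-SVP in the gas phase that comes to -13.4 kcal/mol.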